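Start with what is drawn. The diene `CC/[CH:9]=[CH:5]/[CH:8]=[CH2:4]` carries an ethyl group on C9, at one end of its chain of four carbons; the chain runs C9, C5, C8, C4, and C4 is a bare methylene end. The alkyne `N#C[C:1]#[CH:2]` carries a cyano group on C1, while C2 has just its hydrogen.

How can these two join? Two new bonds must form, and you have two ways to pair the ends. On the ortho path, `CC/[CH:9]=[CH:5]/[CH:8]=[CH2:4].N#C[C:1]#[CH:2]>>CC[C@@H:9]1[CH:5]=[CH:8][CH2:4][CH:2]=[C:1]1C#N`, C4-C2 forms and C9-C1 forms, and the carbon with the cyano group ends up bonded to the carbon with the ethyl group. On the meta path, `CC/[CH:9]=[CH:5]/[CH:8]=[CH2:4].N#C[C:1]#[CH:2]>>CC[C@H:9]1[CH:5]=[CH:8][CH2:4][C:1](C#N)=[CH:2]1`, C4-C1 forms and C9-C2 forms, and those two substituted carbons end up with C2 between them. Either way a six-membered ring closes, C8-C5 rises to a double bond, C1-C2 drops from a triple to a double bond, and C4-C8 and C5-C9 drop to a single bond.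

What would you expect from the structures alone? The forecaster reasoned that the ethyl group would push electron density into the diene and give C4 the larger share of the donor orbital. It reasoned that the cyano group would draw the acceptor orbital toward C2. The forecaster argued that joining C4 to C2 would be the good orbital match, and that the meta pairing would be a mismatch. The forecaster expected that the ortho path would have the lower barrier.

What follows is electronic energy at ωB97M-V/def2-TZVP on geometries from B3LYP-D3(BJ)/def2-SVP in the gas phase, with each barrier counted from the separated molecules, wherever nothing else is named. On the two barriers, the blind forecast that the ortho path would have the lower barrier does not hold: the barrier in electronic energy above the separated molecules at ωB97M-V/def2-TZVP//B3LYP-D3(BJ)/def2-SVP in the gas phase on the ortho path, 18.4 kcal/mol, and that on the meta path, 19.0 kcal/mol, are about the same.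

Now walk along each path to its saddle point. At each transition state the reacting atoms form a ring of six atoms. How far has each new bond come? One convention for that question: the bond orders are of Wiberg's kind, in the IAO basis, at B3LYP-D3(BJ)/def2-SVP.

Take the ortho path. Its optimised structure has lengths of 2.03 Å for C4-C2 and 2.77 Å for C9-C1 at the ortho transition state. C4-C2 is further along than C9-C1 at the ortho transition state.

Now turn to the meta path, where the two new bonds are C4-C1 and C9-C2. Its saddle point has lengths of 2.47 Å for C4-C1 and 2.15 Å for C9-C2 at the meta transition state.

What do you get when you put the two barriers side by side? The barrier in electronic energy above the separated molecules at ωB97M-V/def2-TZVP//B3LYP-D3(BJ)/def2-SVP in the gas phase of the meta path and that of the ortho path lie 0.6 kcal/mol apart, which counts as about the same. The ortho path and the meta path lie too close to name a winner.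

So what can you still compare at the two saddle points? Begin with where they sit along the path. The transition state is early in both paths. And how far have the two forming bonds come on average? The mean share of their change in bond order that the two forming bonds have made at the ortho transition state, 28%, and that at the meta transition state, 28%, are about the same. Are the two new bonds being made in equal measure on each path? The synchronicity at the ortho transition state, 0.53, is smaller than that at the meta transition state, 0.76.

What about the other end of each path, the two products? The reaction energy in electronic energy between the separate, relaxed molecules of the two sides at ωB97M-V/def2-TZVP//B3LYP-D3(BJ)/def2-SVP in the gas phase on the ortho path, -67.8 kcal/mol, and that on the meta path, -67.3 kcal/mol, are about the same.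

Here is a second pair of barriers for you to set beside the first: the barrier in electronic energy above the separated molecules at B3LYP-D3(BJ)/def2-SVP in the gas phase on the meta path, 13.4 kcal/mol, is higher than that on the ortho path, 10.2 kcal/mol.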